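`[O:9]=[CH2:3].CN(C)[C:2](O)([OH:5])[CH2:4]C`

At the saddle point of this step the reacting atoms form a ring of six: C2, C4, C3, O9, H5 and O5, in that order around it. The step as drawn is `[O:9]=[CH2:3].CN(C)[C:2](O)([OH:5])[CH2:4]C>>CN(C)[C:2](O)=[O:5].C[CH2:4][CH2:3][OH:9]`.

Which bonds change? Reading the two sides, C3-C4 and O9-H5 are new bonds, while C4-C2 and H5-O5 break. C2-O5 rises to a double bond, and C3-O9 drops to a single bond. Two things travel across the ring: H5 passes from O5 to O9, and C4 with its methyl group passes from C2 to C3. On the left, C2 carries the dimethylamino group, a hydroxyl group, O5 and C4. On the right, C2 holds the nitrogen, the hydroxyl group and O5, and the three-carbon chain of `C[CH2:4][CH2:3][OH:9]` ends in O9.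

On which geometries do the energies stand? The saddle point and the minima on both sides were optimised at B3LYP-D3(BJ)/def2-SVP, and every other level here is a single point on those geometries.

How high is the barrier at the geometry's own level? The level is B3LYP-D3(BJ)/def2-SVP in the gas phase and the energies are given in electronic energy, unless something else is named; a barrier is counted from the separated molecules. The step from `C=O` and `CCC(O)(O)N(C)C` has to pass a 42.1 kcal/mol barrier in electronic energy above the separated molecules at B3LYP-D3(BJ)/def2-SVP in the gas phase. Its balance is a -34.0 kcal/mol reaction energy in electronic energy between the separate, relaxed molecules of the two sides at B3LYP-D3(BJ)/def2-SVP in the gas phase.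

What does the dispersion term do here? At B3LYP-D3(BJ)/def2-SVP, in electronic energy, the D3(BJ) dispersion term lowers the barrier, counted from the separated molecules, by 6.4 kcal/mol. Stripped of that term, the step has a 48.5 kcal/mol barrier in electronic energy above the separated molecules at B3LYP/def2-SVP//B3LYP-D3(BJ)/def2-SVP in the gas phase. Its balance there is a -36.9 kcal/mol reaction energy in electronic energy between the separate, relaxed molecules of the two sides at B3LYP/def2-SVP//B3LYP-D3(BJ)/def2-SVP in the gas phase.

What does M06-2X/def2-TZVP give on the same geometries? The step now has a 53.6 kcal/mol barrier in electronic energy above the separated molecules at M06-2X/def2-TZVP//B3LYP-D3(BJ)/def2-SVP in the gas phase. Its balance comes out as a -31.8 kcal/mol reaction energy in electronic energy between the separate, relaxed molecules of the two sides at M06-2X/def2-TZVP//B3LYP-D3(BJ)/def2-SVP in the gas phase. Set against the geometry's own level, in electronic energy in the gas phase, the change from B3LYP-D3(BJ)/def2-SVP to M06-2X/def2-TZVP//B3LYP-D3(BJ)/def2-SVP raises the barrier, counted from the separated molecules, by 11.5 kcal/mol.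

And what does ωB97M-V/def2-TZVP give on those geometries? This calculation assigns the step a 55.2 kcal/mol barrier in electronic energy above the separated molecules at ωB97M-V/def2-TZVP//B3LYP-D3(BJ)/def2-SVP in the gas phase. Its balance stands at a -31.1 kcal/mol reaction energy in electronic energy between the separate, relaxed molecules of the two sides at ωB97M-V/def2-TZVP//B3LYP-D3(BJ)/def2-SVP in the gas phase. Set once more against the geometry's own level, in electronic energy in the gas phase, the change from B3LYP-D3(BJ)/def2-SVP to ωB97M-V/def2-TZVP//B3LYP-D3(BJ)/def2-SVP raises the barrier, counted from the separated molecules, by 13.1 kcal/mol.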